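The account starts from the frontier orbital energies of the two molecules that meet here. Partner A is `[BH3-:3][NH2+:4]c1ccc(C)cc1`, which bears B3, N4, H3 and H4, and partner B is `O=[C:7]=[O:5]`, which bears O5 and C7. The occupied level to consider first is the HOMO of partner A at -6.9 eV at B3LYP-D3(BJ)/def2-SVP, and opposite it stands the LUMO of partner B at 0.8 eV at B3LYP-D3(BJ)/def2-SVP. The complementary pairing sets the HOMO of partner B at -10.2 eV at B3LYP-D3(BJ)/def2-SVP against the LUMO of partner A at -0.8 eV at B3LYP-D3(BJ)/def2-SVP. The gap from the HOMO of partner B to the LUMO of partner A at B3LYP-D3(BJ)/def2-SVP, 9.4 eV, is larger than the gap from the HOMO of partner A to the LUMO of partner B at B3LYP-D3(BJ)/def2-SVP, 7.7 eV. The drawn reaction is the next thing to read: `Cc1ccc([NH2+:4][BH3-:3])cc1.O=[C:7]=[O:5]>>Cc1ccc([NH:4][BH2:3])cc1.O=[CH:7][OH:5]`. As drawn, from left to right, this step is a transfer of two hydrogens from an amine borane to carbon dioxide.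

Reading across the arrow, H3 leaves B3 and ends on C7, while H4 leaves N4 and ends on O5. Two bonds form, H3-C7 and H4-O5, and two break, B3-H3 and H4-N4. C7-O5 drops to a single bond. Partner A is drawn with a positive formal charge on N4 and a negative one on B3, and in the product these formal charges are gone. N4 also bears a ring with a methyl group at the opposite position, and B3 keeps two further hydrogens. By bond order is meant the Wiberg bond order in the IAO basis, by charge the IAO charge, at B3LYP-D3(BJ)/def2-SVP.

What the drawing leaves open can be put as questions. Which partner gives up charge on the way to the transition state? How long are the four bonds there, and how far has each come? How high is the barrier, and where does the step end?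

As for the direction of charge, partner A has given up 0.34 e of charge at the transition state, and partner B has taken up 0.34 e of charge at the transition state. The change can be followed on the two atoms between which H3 passes. The path starts with B3 with a charge of -0.35 e at the reactant end of the path and C7 with a charge of 0.70 e. Then come B3 with a charge of -0.10 e at the transition state and C7 with a charge of 0.52 e.

The two bonds that break begin from an H4-N4 distance of 1.02 Å at the reactant end of the path and a B3-H3 distance of 1.22 Å. The optimised saddle structure has H4-O5 at 1.26 Å and H3-C7 at 1.26 Å and H4-N4 at 1.23 Å and B3-H3 at 1.48 Å at the transition state. The two new bonds end at an H4-O5 distance of 0.97 Å at the product end of the path and an H3-C7 distance of 1.11 Å.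

For the hydrogen passing from boron to carbon, B3-H3 stands at 62% of its change in bond order at the transition state, and H3-C7 stands at 62% of its change in bond order. For the hydrogen passing from nitrogen to oxygen, H4-N4 stands at 45% of its change in bond order, and H4-O5 stands at 45% of its change in bond order. Comparing the two bonds that break, at the transition state, B3-H3 is further along than H4-N4. On average the four forming and breaking bonds stand at 53% of their change in bond order at the transition state, and this is a central transition state. Along the path the bonds change in one stage.

The energies remain. Unless something else is named, an energy here is a free energy (harmonic, 1 M) at ωB97M-V/def2-TZVP on geometries from B3LYP-D3(BJ)/def2-SVP in the gas phase, and a barrier is counted from the complex of the two partners. To reach this saddle point the step requires a 26.0 kcal/mol barrier in free energy (harmonic, 1 M) above the complex of the two partners at ωB97M-V/def2-TZVP//B3LYP-D3(BJ)/def2-SVP in the gas phase. The step closes with a reaction energy in free energy (harmonic, 1 M) between the minima at the two ends of the path at ωB97M-V/def2-TZVP//B3LYP-D3(BJ)/def2-SVP in the gas phase that comes to -0.6 kcal/mol.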